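`C/[N+:6]([CH2-:7])=[CH:3]/C#N.C[CH:1]=[CH2:5]>>C[N:6]1[CH2:7][C@@H:1](C)[CH2:5][C@@H:3]1C#N`

`C/[N+:6]([CH2-:7])=[CH:3]/C#N.CO[CH:1]=[CH2:5]>>CO[C@H:1]1[CH2:7][N:6](C)[C@H:3](C#N)[CH2:5]1`

Each of the two reactions drawn here, read from left to right, is a 1,3-dipolar cycloaddition of an azomethine ylide to an alkene.

Same in both, so start there: the ylide `C/[N+:6]([CH2-:7])=[CH:3]/C#N`. N6 carries a methyl group and a formal plus charge, C7 is a methylene end with a formal minus charge, and C3, at the other end of the ylide, carries the cyano group. The alkene partner has C5 as its bare methylene end and C1 as the carbon with one substituent. In the methyl member that partner is propene; in the methoxy member it is methyl vinyl ether.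

Bonds, for both members: two form, C3-C5 and C7-C1, and none breaks as drawn. C5-C1 drops to a single bond. The carbon-nitrogen double bond of the ylide ends up single, and the formal charges are gone.

The one change is the group on C1: methyl in the methyl member, methoxy, attached through its oxygen, in the methoxy member. C1 is itself one end of a new bond, so the varied group sits directly on a reacting atom.

Each product is a saturated five-membered ring holding one nitrogen. Going round it: N6, C7, C1, C5, C3. N6 keeps its methyl group, C3 its cyano group, C1 the varied group.

The kind of energy and the medium stay the same throughout: electronic energy, in the gas phase; both members' barriers are counted from the separated molecules; one set of geometries, from B3LYP-D3(BJ)/def2-SVP, serves both levels; two barriers that lie 1.0 kcal/mol or less apart count as too close to call. Each member's transition state is the endo one; the exo paths are not compared here.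

The barriers at M06-2X/def2-TZVP are 4.8 kcal/mol for the methyl member and 7.6 kcal/mol for the methoxy member: the two lie 2.8 kcal/mol apart, and the methyl member has the lower barrier.

At ωB97M-V/def2-TZVP one finds a barrier of 4.7 kcal/mol for the methyl member and of 7.2 kcal/mol for the methoxy member; the gap is 2.5 kcal/mol, and the lower barrier is the methyl member's.

The methyl member's barrier moves by -0.1 kcal/mol from M06-2X/def2-TZVP to ωB97M-V/def2-TZVP, the methoxy member's by -0.4 kcal/mol; the gap, the methoxy member's barrier less the methyl member's, goes from +2.8 kcal/mol to +2.5 kcal/mol: a move of 0.3 kcal/mol.

Taking the counted pairs of the class together, 93 pairs of 110 reactions, a single barrier moves by a median of 0.2 kcal/mol, the gap of a pair by a median of 0.2 kcal/mol, signs left aside; eight of ten gaps stay within 0.4 kcal/mol; 60 of the pairs have a gap that is called at M06-2X/def2-TZVP: at ωB97M-V/def2-TZVP the order is kept in 56 of these, turned round in none and too close to call in 4; this pair is one of those counted.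

With a further pair of the class in view, what the gap is at M06-2X/def2-TZVP serves as the estimate at ωB97M-V/def2-TZVP, and eight of ten stay within 0.4 kcal/mol of that; a barrier's own median move, 0.2 kcal/mol, does not exceed a gap's 0.2 kcal/mol; the 0.4 kcal/mol comes from the spread of the gaps' moves and says nothing of the error of either level.

Here the gap moves by 0.3 kcal/mol, which is within the allowance of 0.4 kcal/mol; the order of the two holds, with the methyl member the lower at M06-2X/def2-TZVP as at ωB97M-V/def2-TZVP.

How often such an estimate holds was counted on some computed cases of the class; for further cases it may hold less often.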